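The forecaster could see the structures, the bonds that change, the level and the medium, and it could see no number of the calculation. The reaction as drawn is `O=C[C:5]([CH:2]=[CH2:1])=[CH2:6].Fc1cc(F)cc(C[CH:4]=[O:3])c1>>O=C[C:5]1=[CH:2][CH2:1][O:3][C@@H:4](Cc2cc(F)cc(F)c2)[CH2:6]1`. The step drawn here, read from left to right, is a hetero-Diels-Alder reaction of a diene with a heterodienophile. Partner A is `[CH2:1]=[CH:2][C:5](=[CH2:6])C=O`, which bears C1, C2, C5 and C6, and partner B is `[O:3]=[CH:4]Cc1cc(F)cc(F)c1`, which bears O3 and C4. In partner A the atoms C1 and C6 are the two methylene ends of the diene, and C5 carries the formyl group. In partner B the carbonyl group is C4-O3, and a methylene group links C4 to a benzene ring with two fluorine atoms. Two new bonds form, C6-C4 and C1-O3, and the product is a six-membered ring that contains O3. C5-C2 rises to a double bond, while C6-C5, C2-C1 and C4-O3 each drop to a single bond.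

The forecaster reasoned that the formyl group on C5 would draw electron density away and leave the diene a poor nucleophile. It reasoned that partner B would be a modest electrophile with only a weakly withdrawing difluorobenzyl arm. The forecaster expected a sluggish approach of a neutral carbonyl group to such a diene in the absence of any Lewis acid or solvent. It thought that bringing two molecules together would add an entropic cost to the free energy barrier. The forecaster inferred a value for the barrier from these costs. The forecaster expected C6-C4 to be the better developed contact, with C6 next to the formyl-bearing C5 and C4 as the electrophilic end of the carbonyl group. It expected C1-O3 to be noticeably longer, joining the more remote diene terminus to the carbonyl oxygen. It pictured one bond advanced and the other still open, with the diene only partly flattened toward the ring. The forecaster concluded that the transition state would be central.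

In the calculation, the path runs in one stage, and the saddle point has a single imaginary frequency of 539i cm-1. The reacting atoms form a ring of six atoms on this exo path. The frontier orbitals of the separate molecules come next. Partner A has the HOMO of partner A at -6.9 eV at B3LYP-D3(BJ)/def2-SVP and the LUMO of partner A at -2.3 eV at B3LYP-D3(BJ)/def2-SVP. Partner B has the HOMO of partner B at -7.0 eV at B3LYP-D3(BJ)/def2-SVP and the LUMO of partner B at -1.0 eV at B3LYP-D3(BJ)/def2-SVP. Between the two molecules, the gap from the HOMO of partner B to the LUMO of partner A at B3LYP-D3(BJ)/def2-SVP, 4.7 eV, is smaller than the gap from the HOMO of partner A to the LUMO of partner B at B3LYP-D3(BJ)/def2-SVP, 5.9 eV.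

How high is the climb, and what does the step release? Unless the sentence names something else, read every energy as free energy (low modes after Grimme, 1 atm) at ωB97M-V/def2-TZVP on geometries from B3LYP-D3(BJ)/def2-SVP in the gas phase and every barrier as measured from the separated molecules. Across the whole step the calculation arrives at a reaction energy of -13.1 kcal/mol in free energy (low modes after Grimme, 1 atm) between the separate, relaxed molecules of the two sides at ωB97M-V/def2-TZVP//B3LYP-D3(BJ)/def2-SVP in the gas phase. Split by partner, the 24.4 kcal/mol of electronic energy to distort partner A, the 13.5 kcal/mol of electronic energy to distort partner B and the electronic interaction energy of -20.9 kcal/mol between them add up to the barrier of 17.0 kcal/mol in electronic energy above the separated molecules at B3LYP-D3(BJ)/def2-SVP in the gas phase. One set of structures, the saddle point and the minima on both sides as optimised at B3LYP-D3(BJ)/def2-SVP, gives a barrier in free energy (low modes after Grimme, 1 atm) above the separated molecules in the gas phase of 33.8 kcal/mol at B3LYP-D3(BJ)/def2-SVP, 42.0 kcal/mol at B3LYP/6-31G(d), 38.3 kcal/mol at M06-2X/6-311+G(d,p), 32.1 kcal/mol at PBE0-D3(BJ)/def2-SVP and 39.9 kcal/mol at ωB97M-V/def2-TZVP. The blind forecast of 34.0 kcal/mol for the barrier in free energy (low modes after Grimme, 1 atm) above the separated molecules at ωB97M-V/def2-TZVP//B3LYP-D3(BJ)/def2-SVP in the gas phase lies 5.9 kcal/mol under the calculated value.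

What do the two new contacts look like at the saddle point? On the carbon-carbon side the optimised structure has a C6-C4 distance of 2.06 Å at the transition state, against a C6-C4 distance of 1.53 Å at the product end of the path. The blind forecast of 2.00 Å for C6-C4 at the transition state is 0.06 Å shorter than the calculated value and counts as a hit. On the carbon-oxygen side it has a C1-O3 distance of 2.07 Å, against a C1-O3 distance of 1.41 Å at the product end of the path. The blind forecast of 2.45 Å for C1-O3 at the transition state is 0.38 Å longer than the calculated value.

How far has the electronic structure moved by then? Charges are IAO charges and bond orders are Wiberg bond orders in the IAO basis, at B3LYP-D3(BJ)/def2-SVP. The bond order of C1-O3 at the transition state, 0.34, is smaller than that of C6-C4, 0.45. Within the diene frame the saddle point carries a C5-C2 bond order of 1.35 at the transition state, a C6-C5 bond order of 1.38 and a C2-C1 bond order of 1.49. The carbonyl group of partner B stands at a C4-O3 bond order of 1.46. Charge passes between the molecules as well: partner A has given up 0.17 e of charge at the transition state, and partner B has taken up 0.17 e of charge at the transition state. At the methylene end C1 the calculation has a charge of -0.27 e on C1 at the reactant end of the path, beside a charge of -0.12 e on C1 at the transition state. Turning to the progress of the new bonds, C6-C4 has covered 46% of the way to its product bond order, and C1-O3 has covered 34% of the way to its product bond order. On average the two forming bonds stand at 40% of their change in bond order. The blind forecast that the transition state would be central holds: the saddle point is central.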